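`C[C@:2]1([CH:6]=O)[NH:3][CH2:1]1>>C[CH:2]=[C:6]=O.[NH:3]=[CH2:1]`

As drawn, the reactant is a three-membered ring of two carbons and one nitrogen; one ring carbon carries a methyl group and an aldehyde group. The products are a ketene bearing a methyl group and an imine of one carbon. C2-C1 breaks, C2-N3 breaks, C6-H6 breaks and C2-H6 forms.

For the ketene and the imine, at the product end of the path the product molecules lie side by side in one complex.

The Wiberg bond orders (IAO basis, at B3LYP-D3(BJ)/def2-SVP) of the bonds that change, each at the reactant end of the path, at the transition state and at the product end: C2-H6 0.00, 0.16, 0.90; C6-H6 0.90, 0.70, 0.02; C2-C1 0.92, 0.11, 0.00; C2-N3 0.95, 0.10, 0.00; C2-C6 0.99, 1.51, 1.74; C1-N3 1.01, 1.90, 2.05.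

C2-N3 joins the substituted ring carbon to the ring nitrogen, and C2-H6 is the new bond from that carbon to the hydrogen of the aldehyde group. In the calculation, among the bonds that form or break the one furthest along at the transition state is C2-N3, which breaks, at 90% of its change in bond order; the one least far along is C2-H6, which forms, at 17%.

The synchronicity at the transition state is 0.58: it is counted only over the bonds that form or break (C2-H6, C6-H6, C2-C1 and C2-N3), not over those that only change their order, and 1 would mean that all of them have gone through the same share of their change in bond order.

Again reactant end, transition state, product end of the path: the named atoms' IAO charges, at B3LYP-D3(BJ)/def2-SVP, in e: H6 0.09, 0.15, 0.17; C6 0.25, 0.20, 0.42; C2 0.06, -0.04, -0.35; C1 -0.15, -0.07, -0.08; N3 -0.40, -0.40, -0.40.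

C2 is the ring carbon that holds the methyl group and the aldehyde group, and in the ketene it is the carbon next to the carbonyl carbon. By the computed charges, the largest shift toward negative charge among the named atoms on the way to the transition state is C2's: 0.10 e.

Most of the shift in charge on the named atoms comes after the transition state.

Added up over the changing bonds that end at one atom, the Wiberg orders at the reactant end of the path, at the transition state and at the product end come to: C2 (C2-H6, C2-C1, C2-N3 and C2-C6): 2.86, 1.88, 2.64, lowest at the transition state.

For the opening of the ring with the passage of H6 from C6 to C2, the calculation gives a barrier in electronic energy above the minimum at the reactant end of the path at ωB97M-V/def2-TZVP//B3LYP-D3(BJ)/def2-SVP in the gas phase that comes to 76.3 kcal/mol.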